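Student: How high is the barrier when this aryl azide meets this alkyne, and what does the transition state look like?

Tutor: Start with what the forecaster could see, and what not. It could see the structures, the bonds that change and what was asked. It could see no number of the calculation, so no energy, no length and no charge. Here is the step as it was drawn: `Clc1ccc([N:9]=[N+:6]=[N-:8])cc1.CC(=O)OC[C:7]#[C:1]C>>CC(=O)OC[c:7]1[n:8][n:6][n:9](-c2ccc(Cl)cc2)[c:1]1C`.

The step drawn here, read from left to right, is a 1,3-dipolar cycloaddition of an azide to an alkyne.

Partner A is `[N-:8]=[N+:6]=[N:9]c1ccc(Cl)cc1`, which bears N6, N8 and N9, and partner B is `C[C:1]#[C:7]COC(C)=O`, which bears C1 and C7.

Read the labels off the drawing. N6 stands between N8 and N9, and N9 carries the para-chlorophenyl ring. C1 carries a methyl group, and C7 carries the acetoxymethyl group. N9-C1 forms and N8-C7 forms. The product holds a ring of five atoms.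

Now follow the forecaster's thinking, starting with the barrier. The forecaster reasoned that an internal alkyne with no conjugation would react sluggishly. It thought the chlorine would give the aryl azide only slight activation. Next come the two forming bonds. The forecaster reasoned, mistakenly, that the aryl group would make N9 the weaker nucleophile of the two azide ends, when in an azide the substituted nitrogen is the nucleophilic end. It judged that the pull of the ester oxygen would make C7 the more electrophilic alkyne carbon, which is probably mistaken too, as such a pull usually makes the far carbon, C1, the more electrophilic. On the forecaster's premises, a stronger match would then be expected between N8 and C7. The forecaster expected the two forming bonds to be close in length, and it expected N8-C7 to be slightly shorter than N9-C1. Last comes the look of the transition state. The forecaster reasoned that forming the new ring would release a great deal of energy, and it expected the transition state to lie on the early side.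

Now open the calculation, beginning with the geometry of the saddle point. The optimised structure has N9-C1 at 2.28 Å at the transition state. The forecast of 2.30 Å for N9-C1 is 0.02 Å longer than the calculated value and counts as a hit.

The other end of the azide shows N8-C7 at 2.11 Å. The forecast of 2.20 Å for N8-C7 is 0.09 Å longer than the calculated value and counts as a hit.

Set side by side, N9-C1 at the transition state, 2.28 Å, is longer than N8-C7, 2.11 Å. For scale, the finished ring has N9-C1 at 1.37 Å at the product end of the path and N8-C7 at 1.36 Å.

How far have the bonds come at the saddle point? Bond orders are Wiberg bond orders in the IAO basis and charges are IAO charges, at B3LYP-D3(BJ)/def2-SVP. The two new links carry a bond order of 0.24 for N9-C1 at the transition state and a bond order of 0.32 for N8-C7. Inside the partners, the calculation has a bond order of 1.41 for N9-N6, a bond order of 2.11 for N6-N8 and a bond order of 2.45 for C1-C7. Put as progress, N9-C1 stands at 19% of its change in bond order, and N8-C7 stands at 24% of its change in bond order. On average the two forming bonds stand at 22% of their change in bond order. The blind forecast that the transition state would be early holds: this is an early transition state. At the transition state, N8-C7 and N9-C1 are about equally far along. The path has a single stage.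

Turning to charge, partner A has taken up 0.05 e of charge at the transition state, and partner B has given up 0.05 e of charge at the transition state. On the orbitals of the two partners, the gap from the HOMO of partner A to the LUMO of partner B at B3LYP-D3(BJ)/def2-SVP, 6.6 eV, is larger than the gap from the HOMO of partner B to the LUMO of partner A at B3LYP-D3(BJ)/def2-SVP, 5.8 eV.

That leaves the energies. The level is ωB97M-V/def2-TZVP//B3LYP-D3(BJ)/def2-SVP in the gas phase, the energies are given in electronic energy with zero-point energy and a barrier is counted from the complex of the two partners, unless something else is named. Across the whole step the calculation has a reaction energy that comes to -58.8 kcal/mol between the minima at the two ends of the path, in electronic energy with zero-point energy at ωB97M-V/def2-TZVP//B3LYP-D3(BJ)/def2-SVP in the gas phase. Split into distortion and interaction, the 19.2 kcal/mol of electronic energy to distort partner A, the 9.1 kcal/mol of electronic energy to distort partner B and the electronic interaction energy of -15.1 kcal/mol between them add up to the barrier of 13.2 kcal/mol in electronic energy above the separated molecules at B3LYP-D3(BJ)/def2-SVP in the gas phase.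

For the question you asked, the calculation arrives at a 27.1 kcal/mol barrier above the complex of the two partners, in electronic energy with zero-point energy at ωB97M-V/def2-TZVP//B3LYP-D3(BJ)/def2-SVP in the gas phase. The blind forecast of 26.5 kcal/mol for the barrier in electronic energy with zero-point energy above the complex of the two partners at ωB97M-V/def2-TZVP//B3LYP-D3(BJ)/def2-SVP in the gas phase lies 0.6 kcal/mol under the calculated value and counts as a hit.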